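Study note on one step, for later. The forecaster could see the drawn structures and the bonds that change, and it could see no energy and no length from the calculation.

The step as drawn: `[C@@H]1(C[N:6]([CH:4]C2CCCCC2)C[C@@H]1CN1CCC(n2c3c([nH]c2=O)cccc3)CC1)c1ccccc1.[CH2:7]=[CH:1]C(=O)OC>>O=c1n(C2CCN(C[C@H]3C[N:6](C[C@@H]3c3ccccc3)[C@@H:4](C3CCCCC3)[CH2:7][CH:1]C(=O)OC)CC2)c2c([nH]1)cccc2`.

The drawing shows an attack of a carbon radical on an alkene with an acceptor group.

Reading the drawing: C4 in the substrate bears the cyclohexyl group and is bonded to the ring nitrogen N6. In the methyl acrylate, C7 is the unsubstituted terminal carbon and C1 bears the ester group. The new bond is C4-C7. C7-C1, drawn double in the methyl acrylate, becomes single in the product, which carries its radical centre on C1. N6-C4 is drawn single on both sides.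

The forecaster reasoned that the lone pair on N6 would raise the singly occupied orbital at C4 and make that radical strongly nucleophilic. It expected the ester group to lower the acceptor orbital of the alkene and to put the largest coefficient on C7. The forecaster judged this polar match very good. A strongly exothermic addition with this polar match should have an early transition state with a long forming bond.

For the barrier, the forecaster assumed that dispersion would bind the two partners with this large substrate. It reasoned that some of those contacts would have to loosen. It expected C4 to pyramidalise and to lose its conjugation with nitrogen, and hindrance at C4 should add a further cost. The forecaster concluded that these costs would put a barrier on the step, over and above a small intrinsic one.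

Now the forming bond. The computed saddle point has C4-C7 of length 2.22 Å in the transition state. The guess of 2.35 Å for C4-C7 turned out 0.13 Å too long. Next comes C4-C7 measuring 1.56 Å at the path's product end.

The alkene bond of the acrylate comes next, and the calculation finds C7-C1 of length 1.33 Å at the reactant end, C7-C1 measuring 1.37 Å at the saddle point and C7-C1 measuring 1.48 Å in the path's last minimum. For the bond between the radical carbon and the ring nitrogen, the computed structures have N6-C4 at 1.37 Å at the path's reactant end, N6-C4 measuring 1.36 Å at the transition state and N6-C4 measuring 1.45 Å at the path's product end.

Now the energies. Numbers mean gas-phase electronic energy, measured from the complex of the two partners. Behind both geometries and energies stands OrbMol v2, which is a neural network potential.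

For the overall change, the calculation finds a reaction energy of -20.2 kcal/mol between the path's two minima. The climb to the transition state comes out as a 1.1 kcal/mol barrier. The blind forecast of 6.0 kcal/mol for the barrier lay 4.9 kcal/mol too high. A single conformer and arrangement of the partners was followed, and a lower one is not ruled out. The potential was built to copy ωB97M-V in def2-TZVPD.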